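`CC(=O)O[c:7]1nc[cH:1][n:5][n:8]1.c1cc(C[C:9]#[CH:6])co1`

Start with the groups at the reacting atoms. The first molecule is a six-membered ring of three nitrogens and three carbons. In it, C7 carries an acetoxy group through its oxygen and stands between N8 and an unlabelled ring nitrogen, while C1, across the ring from C7, carries a hydrogen and stands next to N5. N5 and N8 are bonded to each other. The second molecule is an alkyne with a hydrogen on its end carbon, C6, and on C9 a methylene group that links it to a furan ring. The reaction as drawn is `CC(=O)O[c:7]1nc[cH:1][n:5][n:8]1.c1cc(C[C:9]#[CH:6])co1>>CC(=O)O[c:7]1nc[cH:1][c:9](Cc2ccoc2)[cH:6]1.[N:5]#[N:8]`. As drawn, from left to right, this step is a Diels-Alder reaction of a triazine or pyridazine with an alkyne in which dinitrogen leaves in the same kinetic step. From the saddle point the path followed at this level leads down to the aromatic ring and dinitrogen; at the bicyclic adduct's geometry, far below the saddle point, it crosses a nearly flat shelf, falling only a little, without stopping at a minimum: on this path cycloaddition and loss of dinitrogen are one step. Two bonds form and two break. C7-C6 forms and C1-C9 forms, tying the two alkyne carbons to the two ring carbons that face each other across the triazine. C7-N8 breaks and N5-C1 breaks, which frees N5 and N8 from the ring as dinitrogen. The new ring in the product is a pyridine: C7 bears the acetoxy group and stands next to the ring nitrogen, C6 and C1 each bear a hydrogen, and C9 bears the methylene group with the furan. Gas phase, electronic energies, barriers from the separated molecules; the geometries come from B3LYP-D3(BJ)/def2-SVP. 17.1 kcal/mol at B3LYP-D3(BJ)/def2-SVP, 21.4 kcal/mol at ωB97M-V/def2-TZVP: this step's barrier moves by +4.3 kcal/mol between the two. The median move among 296 steps of its class computed alike is +4.1 kcal/mol; eight of ten of those steps lie between +3.0 kcal/mol and +6.4 kcal/mol: this step lies inside that span. What to allow for on a next step of this class computed alike: 2.3 kcal/mol around the barrier at B3LYP-D3(BJ)/def2-SVP with the class's median added, as in eight of ten or more of these steps. 4.3 kcal/mol is this step's miss with nothing added, 0.2 kcal/mol its miss with the median added (17.1 kcal/mol gives 21.2 kcal/mol, against 21.4 kcal/mol at ωB97M-V/def2-TZVP); the second is within the allowance. This step belongs to the 296 steps counted.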